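`O=[N+]([O-])c1[cH:3][c:8](c(cc1)O)[NH:6][C:1](=[O:5])[c:9]1[c:2](cc(oc1=[O:4])-c1ccccc1)NO`

Next to C1-N6 sit four groups: O5 and the ring carbon C9 on C1, and H6 and the ring carbon C8 on N6. Here is the whole molecule: `O=[N+]([O-])c1[cH:3][c:8](c(cc1)O)[NH:6][C:1](=[O:5])[c:9]1[c:2](cc(oc1=[O:4])-c1ccccc1)NO`. What happens here is a turn about the bond from carbon to nitrogen in an N-aryl amide. C9 lies in a six-membered ring holding one ring oxygen, with the carbonyl carbon bearing O4 on one flank and C2, which carries a hydroxyamino group, on the other; a phenyl group sits further round that ring. C8 lies in a benzene ring, between C3 and a carbon bearing a hydroxyl group, and a nitro group sits on the carbon beyond C3. The origin of both geometries and energies is a neural network potential, OrbMol v2. The drawing leaves several things open, and I want them written down before reading any geometry. Which group stands beside O5 at each end of the motion? Does H6 stay near O4? Does N6 keep its shape on the way over? Do the neighbouring bonds C1-C9 and N6-C8 join in? How far up does the saddle point sit?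

First, who sits where. The side of O5 is held by C8 at the start and by H6 at the end. The dihedral angle O5-C1-N6-H6 goes from about 180° at the start to 125° at the transition state and to about 5° at the end. At the start the torsion angle O5-C1-N6-C8 is about -5°, at the transition state -112°, at the end about -150°. At the transition state both groups on N6 lean away from O5, one on each face of the carbonyl plane. Now the moving bond and the atom at its end. At the transition state C1-N6 comes to 1.44 Å; it is 1.36 Å at the start and 1.37 Å at the end. At the start the sum of the three bond angles at N6 is 360°, at the saddle point about 335°, at the end 355°. Next, the contact across the amide. H6···O4 moves from 1.8 Å through 2.2 Å at the saddle to 3.8 Å. On to the arms that carry the rings. The twist about C1-C9 (zero when flat) goes from about 0° at the start to about 15° at the transition state and to about 30° at the end. C1-C9 is 1.48 Å at the start, 1.46 Å at the saddle and 1.47 Å at the end. N6-C8 turns as well on the way. The tilt about N6-C8, counted from flat, reads about 35° at the transition state, against about 65° at the start and about 50° at the end. The potential approximates ωB97M-V/def2-TZVPD. That settles the geometry, and the energies come last. Values are gas-phase electronic energy, counted from the starting minimum. The motion takes a climb of 18.1 kcal/mol to the saddle point. The barrier belongs to a single initial conformer. The end lies 8.9 kcal/mol above the start. That leaves a return barrier of 9.2 kcal/mol. Only one of the two paths over the top was followed.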